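`Brc1ccc(-[n:2]2[n:3][n:1][c:4](-c3ccccc3)[n:5]2)cc1`

N2 carries a para-bromophenyl group and C4 carries a phenyl group. N5 stands between these two atoms with no substituent, and N3 and N1 are neighbours, also with no substituent. The ring in the reactant is five-membered, with four nitrogens and one carbon. The reaction as drawn is `Brc1ccc(-[n:2]2[n:3][n:1][c:4](-c3ccccc3)[n:5]2)cc1>>Brc1ccc([N-:2][N+:5]#[C:4]c2ccccc2)cc1.[N:3]#[N:1]`. The step drawn here, read from left to right, is a loss of dinitrogen from a 2,5-disubstituted tetrazole to a nitrile imine.

Which bonds have to go? The drawing names two that break, C4-N1 and N2-N3. N3 and N1 leave as dinitrogen, joined by a triple bond. On the right of the arrow, C4 and N5 are also joined by a triple bond, N5 carries a formal positive charge and N2 a formal negative charge. The bromophenyl group is still on N2 and the phenyl group is still on C4.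

On which structures do the energies of this step rest? The saddle point and the minima on both sides were optimised at B3LYP-D3(BJ)/def2-SVP in the gas phase, and every other level here is a single point on those structures. What follows is electronic energy at B3LYP-D3(BJ)/def2-SVP in the gas phase wherever nothing else is named, with each barrier counted from the reactant at its lowest located minimum.

What does the dispersion term do to the barrier of this step? At B3LYP-D3(BJ)/def2-SVP, in electronic energy, the D3(BJ) dispersion term moves the barrier, counted from the reactant at its lowest located minimum, by 0.0 kcal/mol, which counts as about the same.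

What does a change of basis set do here? Set against B3LYP-D3(BJ)/def2-SVP, B3LYP-D3(BJ)/def2-TZVP//B3LYP-D3(BJ)/def2-SVP lowers the barrier, counted from the reactant at its lowest located minimum, by 3.6 kcal/mol, both in electronic energy in the gas phase.

And a change of functional at the same basis set? Set against B3LYP-D3(BJ)/def2-SVP, PBE0-D3(BJ)/def2-SVP//B3LYP-D3(BJ)/def2-SVP raises the barrier, counted from the reactant at its lowest located minimum, by 8.6 kcal/mol, both in electronic energy in the gas phase.

What happens when both parts of the level change at once? Set against B3LYP-D3(BJ)/def2-SVP, ωB97M-V/def2-TZVP//B3LYP-D3(BJ)/def2-SVP raises the barrier, counted from the reactant at its lowest located minimum, by 8.5 kcal/mol, both in electronic energy in the gas phase.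

How high, then, is the saddle point at each level, taken in the same order? Keeping the structures of the saddle point and of the minima on both sides as B3LYP-D3(BJ)/def2-SVP gave them, the barrier in electronic energy above the reactant at its lowest located minimum in the gas phase is 38.0 kcal/mol at B3LYP-D3(BJ)/def2-SVP, 37.9 kcal/mol at B3LYP/def2-SVP, 34.4 kcal/mol at B3LYP-D3(BJ)/def2-TZVP, 46.6 kcal/mol at PBE0-D3(BJ)/def2-SVP and 46.4 kcal/mol at ωB97M-V/def2-TZVP.

What separates the tetrazole from the nitrile imine and dinitrogen once the saddle point is passed? The series opens with a reaction energy of 20.7 kcal/mol in electronic energy between the separate, relaxed molecules of the two sides at B3LYP-D3(BJ)/def2-SVP in the gas phase. Next in the series stands a reaction energy of 16.4 kcal/mol in electronic energy between the separate, relaxed molecules of the two sides at B3LYP/def2-SVP//B3LYP-D3(BJ)/def2-SVP in the gas phase. The third entry is a reaction energy of 13.5 kcal/mol in electronic energy between the separate, relaxed molecules of the two sides at B3LYP-D3(BJ)/def2-TZVP//B3LYP-D3(BJ)/def2-SVP in the gas phase. The fourth entry is a reaction energy of 30.1 kcal/mol in electronic energy between the separate, relaxed molecules of the two sides at PBE0-D3(BJ)/def2-SVP//B3LYP-D3(BJ)/def2-SVP in the gas phase. The series closes with a reaction energy of 22.0 kcal/mol in electronic energy between the separate, relaxed molecules of the two sides at ωB97M-V/def2-TZVP//B3LYP-D3(BJ)/def2-SVP in the gas phase.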